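A first look at the drawn step, `CC(C)/[CH:7]=[S+:9]/[O-:3].c1coc([C:2]#[CH:5])n1>>CC(C)[C@H:7]1[S:9][O:3][C:2](c2ncco2)=[CH:5]1`, goes to the reacting ends of the two molecules.

The step drawn here, read from left to right, is a 1,3-dipolar cycloaddition of a sulfine (a thiocarbonyl oxide) to an alkyne.

Partner A is `CC(C)/[CH:7]=[S+:9]/[O-:3]`, which bears O3, C7 and S9, and partner B is `[CH:5]#[C:2]c1ncco1`, which bears C2 and C5.

C7 carries the isopropyl group and a hydrogen and is doubly bonded to S9, which also bears O3. In the other molecule C2 carries the oxazole ring, and C5 carries a hydrogen. The new bonds are C7-C5 and O3-C2, and they close a five-membered ring of C7, S9, O3, C2 and C5.

The forecaster reasoned that C7 should be the nucleophilic end of the dipole and O3 the weaker end. It reasoned that the ring on C2 would make C5 the electrophilic end of the triple bond, since negative charge at C2 should be eased by that ring. The forecaster expected C7-C5 to be clearly the shorter of the two forming bonds at the transition state. Both should still stand distant from their final lengths, and the forecaster concluded that the transition state would be central. For the height of the barrier, the sulfine should be a reasonably reactive dipole, and the ring should activate the alkyne. The forecaster assumed that the isopropyl group would hinder the approach only slightly, since the alkyne carbon it meets bears no substituent. Bending the alkyne should cost something as well. The forecaster weighed these points into one figure for the barrier.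

The calculation locates a saddle point with a single imaginary frequency of 395i cm-1, and the path runs in one stage. The optimised structure has a C7-C5 distance of 2.06 Å at the transition state.

The forecast of 2.20 Å for C7-C5 came out 0.14 Å too long, which counts as a hit.

On the oxygen side the same structure has an O3-C2 distance of 2.53 Å.

The forecast of 2.45 Å for O3-C2 came out 0.08 Å too short, which counts as a hit.

The ring closure brings a C7-C5 distance of 1.51 Å at the product end of the path and an O3-C2 distance of 1.36 Å.

The next question is how far each bond has come, and here by bond order is meant the Wiberg bond order in the IAO basis, by charge the IAO charge, at B3LYP-D3(BJ)/def2-SVP. The two forming bonds show C7-C5 with a bond order of 0.43 at the transition state and O3-C2 with a bond order of 0.17. The remaining bonds of the ring show C7-S9 with a bond order of 1.29, C5-C2 with a bond order of 2.43 and S9-O3 with a bond order of 1.20. Measured against the whole path, C7-C5 stands at 42% of its change in bond order, and O3-C2 stands at 16% of its change in bond order. The two forming bonds have made 29% of their change in bond order on average, and the structure has a synchronicity of 0.56 at the transition state. C7-C5 is further along than O3-C2 at the transition state, and along the path C7-C5 changes before O3-C2. In the motion across the saddle point, of the stretching of the two forming bonds in the imaginary mode, C7-C5 makes up 85%.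

The blind forecast that the transition state would be central does not hold: the transition state is early.

The charges of the two molecules at this point are a net charge of 0.00 e on partner A at the transition state and a net charge of 0.00 e on partner B at the transition state.

Energies come next, and unless something else is named, an energy here is an electronic energy at ωB97X-D/def2-TZVP on geometries from B3LYP-D3(BJ)/def2-SVP in the gas phase, and a barrier is counted from the separated molecules. The overall step comes to a reaction energy in electronic energy between the separate, relaxed molecules of the two sides at ωB97X-D/def2-TZVP//B3LYP-D3(BJ)/def2-SVP in the gas phase that comes to -53.3 kcal/mol. The cost of reaching the saddle point can then be divided between the partners. The electronic distortion energy of partner A at B3LYP-D3(BJ)/def2-SVP in the gas phase, 12.2 kcal/mol, is larger than that of partner B, 8.0 kcal/mol. Against these stands an electronic interaction energy of -10.9 kcal/mol between the two distorted partners at the transition state at B3LYP-D3(BJ)/def2-SVP in the gas phase. The 12.2 kcal/mol of electronic energy to distort partner A, the 8.0 kcal/mol of electronic energy to distort partner B and the electronic interaction energy of -10.9 kcal/mol between them add up to the barrier of 9.3 kcal/mol in electronic energy above the separated molecules at B3LYP-D3(BJ)/def2-SVP in the gas phase. The climb that remains to be stated is a barrier in electronic energy above the separated molecules at ωB97X-D/def2-TZVP//B3LYP-D3(BJ)/def2-SVP in the gas phase that comes to 22.0 kcal/mol.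

The blind forecast of 16.0 kcal/mol for the barrier in electronic energy above the separated molecules at ωB97X-D/def2-TZVP//B3LYP-D3(BJ)/def2-SVP in the gas phase came out 6.0 kcal/mol too low.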